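Read the groups first. In `C/[N+:5]([CH2-:9])=[CH:7]/[C:2](C)=O` an acetyl group sits on C7 through its carbonyl carbon C2, and C7 also carries one hydrogen. A methyl group sits on N5, which bears the formal positive charge, and C9 is a methylene end with the formal negative charge. In `CS[C:6]#[CH:3]` a methylthio group sits on C6, and C3 is the terminal alkyne carbon with its hydrogen. The product as drawn is `CS[C:6]1=[CH:3][CH2:9][N:5](C)[C@@H:7]1[C:2](C)=O`.

The step drawn here, read from left to right, is a 1,3-dipolar cycloaddition of an azomethine ylide to an alkyne.

Two new carbon-carbon bonds stand on the product side. C7-C6 forms between the carbon with the acetyl group and the alkyne carbon with the methylthio group, and C9-C3 forms between the methylene end and the terminal alkyne carbon. The new ring has five members, four carbons and one nitrogen. No atom leaves either partner and no link between two atoms is gone: C6-C3 is drawn triple in the alkyne and double in the product, and the carbon-nitrogen double bond of the ylide is drawn single in the product. The product carries no formal charges. C7 is a stereocentre in the product, with its hydrogen, C2, N5 and C6 as neighbours, and one configuration is drawn.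

The energies are electronic, in the gas phase; the geometries come from B3LYP-D3(BJ)/def2-SVP and stay the same at both levels; by reaction energy is meant the difference between the separate, relaxed molecules of the two sides. The reaction energy of this step is -71.6 kcal/mol at B3LYP-D3(BJ)/def2-SVP, -73.0 kcal/mol at ωB97M-V/def2-TZVP; the shift is -1.4 kcal/mol. Among the 482 steps counted for this class, shifts run from -5.5 kcal/mol to -1.4 kcal/mol in eight cases of ten, with a median of -3.8 kcal/mol; among those counted, this step lies at the upper end of that span. With a further step of this class in hand, the class's rule gives that step's reaction energy at ωB97M-V/def2-TZVP as the one at B3LYP-D3(BJ)/def2-SVP less 3.8 kcal/mol, give or take 2.4 kcal/mol, as far as that span reaches from the median; that margin is on the change of level alone. This step by the rule: -71.6 kcal/mol less 3.8 kcal/mol comes to -75.4 kcal/mol; the value computed at ωB97M-V/def2-TZVP is -73.0 kcal/mol, a gap of 2.4 kcal/mol, inside the margin.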